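Bonds to make, from `C[C:5]1=[N+:2]([O-:1])CCC1.FC(F)(F)[N:3]=[CH2:7]>>C[C@@:5]12CCC[N:2]1[O:1][N:3](C(F)(F)F)[CH2:7]2`: C5-C7 and O1-N3. The step drawn here, read from left to right, is a 1,3-dipolar cycloaddition of a nitrone to an imine. This way round is one of two ways in which these two partners could add; calculation alone does not settle which way such partners take in an experiment.

The nitrone `C[C:5]1=[N+:2]([O-:1])CCC1` is a five-membered ring of N2, C5 and three methylene carbons. C5 carries a methyl group and is double-bonded to N2. N2 carries the formal positive charge, and O1, bonded to N2 alone, carries the formal negative charge. C5 and O1 are the nitrone's two reacting ends. The imine `[CH2:7]=[N:3]C(F)(F)F` is a small molecule: C7 is a methylene end, double-bonded to N3, and N3 bears the trifluoromethyl group. C5-N2 drops to a single bond, and C7-N3 drops to a single bond. The product `C[C@@:5]12CCC[N:2]1[O:1][N:3](C(F)(F)F)[CH2:7]2` has no formal charges. Its new five-membered ring runs C5, N2, O1, N3, C7 and shares the C5-N2 edge with the original ring, giving a fused bicycle. O1 is bonded to both N2 and N3. C5 is bonded to its methyl carbon, N2, C7 and a ring methylene, and it is drawn as a defined stereocentre. The transition state is the exo one.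

A barrier is counted from the separated molecules; the geometries are those optimised in the gas phase, and a solvent model enters by single-point energies on them; the barriers told here are electronic energies, all at B3LYP-D3(BJ)/def2-SVP. This step's barrier is 10.7 kcal/mol in the gas phase and 11.2 kcal/mol in a conductor-like polarizable continuum model of toluene, and the shift is +0.5 kcal/mol. With 63 steps of this class counted, eight of ten shifts lie from +1.2 kcal/mol to +2.5 kcal/mol, around a median of +1.9 kcal/mol; this step, itself not counted, lies below that span; like most steps that carry a note of their own, this step was left out of the count. With a further step of the class in view, the estimate of the barrier in the conductor-like model of toluene is the value in the gas phase plus 1.9 kcal/mol, in most cases within 0.7 kcal/mol, the farthest that the span runs from its median; the margin is on the shift alone, not on how true the continuum model is. Taking this step as the case, 10.7 kcal/mol plus 1.9 kcal/mol is 12.6 kcal/mol, and the calculation in the conductor-like model of toluene has 11.2 kcal/mol, so that 1.4 kcal/mol lies between the two, outside the margin; without the 1.9 kcal/mol of the rule the gap is 0.5 kcal/mol, the smaller of the two: here the 1.9 kcal/mol takes the estimate further off.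

How often such an estimate holds was counted on some computed cases of the class; for further cases it may hold less often.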